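Which bonds change in the step `[H]/N=[CH:6]\[N:4](C)[N:8]=[C:7](C)C>>[H]/N=[CH:6]\[N+:8](=[C:7](C)C)[N-:4]C`, and what barrier does it have in two kinds of calculation?

C6-N8 has to be made and N4-C6 has to be broken. A class means here the same pattern of bonds that form, break or change their order, between the same elements; its members are steps of two public data sets, computed anew.

The reactant is a neutral open chain with no ring, and its backbone runs through five heavy atoms: an unlabelled imine nitrogen, C6, N4, N8 and C7. The imine nitrogen bears one hydrogen and is double-bonded to C6. C6 bears one hydrogen, and its third neighbour is N4. N4 has three neighbours: C6, the carbon of a methyl group, and N8, reached by a single bond. N8 has two neighbours, N4 and C7, and C7 bears two methyl groups.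

The step is an isomerisation in which C6 carries its hydrogen and the imine nitrogen with it from N4 to the neighbouring N8. The link between N4 and N8 stays in place, and the methyl groups on N4 and C7 stay where they are. C7-N8 is drawn double on both sides of the arrow.

New in the product is the bond between N8 and C6. N8 now has three neighbours and a formal positive charge, while N4, left with its methyl group and N8, bears a formal negative charge, so the product is neutral overall, with the two charges on adjacent atoms.

On geometries from B3LYP-D3(BJ)/def2-SVP throughout: electronic energies in the gas phase, with barriers from the minimum at the reactant end of the path. Between M06-2X/def2-TZVP and ωB97M-V/def2-TZVP this step's barrier moves by +1.5 kcal/mol: from 56.9 kcal/mol to 58.4 kcal/mol. Over 59 steps of the class, computed alike, that change has a median of -0.1 kcal/mol; its middle eight tenths run from -1.8 kcal/mol to +0.6 kcal/mol: this step lies over the upper end of that span. A small median move, -0.1 kcal/mol: what counts on a next step of this class computed alike is the allowance, 1.7 kcal/mol around the barrier at M06-2X/def2-TZVP with the median added: it held in eight of ten or more of these steps. For this step the sum is 56.8 kcal/mol and the barrier at ωB97M-V/def2-TZVP 58.4 kcal/mol: 1.6 kcal/mol apart, within the allowance; that allowance is the span's longer side: a step can lie beyond the nearer end of the span and within the allowance; with nothing added the two barriers lie 1.5 kcal/mol apart; this step is itself among the 59 steps counted.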